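The bonds that have to be made and broken, named by their atom labels, can be read from the drawn reaction `CC(N[CH:5](C)O)[CH:3]=[O:7]>>CC1N[C:5](C)(O)[CH:3]1[OH:7]`. The bonds that change in this step: a carbon-carbon bond forms, a hydrogen-oxygen bond forms, a carbon-hydrogen bond breaks and a carbon-oxygen double bond becomes a single bond; the members of its class, steps that start from one molecule, drawn from two public data sets and recomputed here, share this pattern. Membership goes by the changing bonds and by which of them share an atom, not by what else the molecule bears; the largest member has 10 non-hydrogen atoms. The reactant is an open chain with a nitrogen at its centre, and that nitrogen bears one hydrogen and a carbon on each side. C5 is one of these two carbons: it bears a methyl group, a hydroxyl group and the hydrogen H5. The other carbon on the nitrogen bears a methyl group, a hydrogen and the aldehyde carbon C3, which carries its own hydrogen and the doubly bonded oxygen O7. Between C5 and C3 the chain runs through the nitrogen and that further carbon. In this step C5-C3 forms, joining the hydroxyl-bearing carbon to the aldehyde carbon. C5-H5 breaks and O7-H5 forms, and C3-O7 drops to a single bond. At the saddle point the reacting atoms C5, C3, O7 and H5 form a ring of four atoms. New in the product is a four-membered ring made up of the nitrogen, C5, C3 and the carbon that held the aldehyde group. C5 now bears the nitrogen, C3, its methyl group and its hydroxyl group, while C3 bears a new hydroxyl group, made of O7 and the former H5, beside its own hydrogen. Both barriers count from the minimum at the reactant end of the path, at B3LYP-D3(BJ)/def2-SVP, with geometries and harmonic frequencies of that level, as an ideal gas at 298.15 K and 1 atm; in this class one molecule passes through the saddle point. From electronic to Gibbs free energy a barrier adds three changes: zero-point energy, thermal enthalpy, and entropy times minus the temperature. The electronic barrier of this step, 84.4 kcal/mol, becomes 81.9 kcal/mol in free energy: the correction amounts to -2.5 kcal/mol. Counted over 96 of the class's steps, the correction has a median of -2.3 kcal/mol; the middle four fifths reach from -3.3 kcal/mol to -1.1 kcal/mol; the step told here lies inside that range. With only the electronic barrier of a further step in hand: take off 2.3 kcal/mol, keep 1.2 kcal/mol as margin; at least four of five counted steps lay inside. Applied here the rule yields 82.1 kcal/mol, the calculation 81.9 kcal/mol; that leaves 0.2 kcal/mol, which is inside the margin.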